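Notes to self, starting from the drawing. The ring molecule is `O=C1CC[N+:5](=[CH2:2])[N-:1]1`. It is a five-membered ring holding two adjacent nitrogens. N5 carries the formal plus charge and a double bond out of the ring to the methylene carbon C2. N1 carries the formal minus charge and has the carbonyl carbon right beside it. The other molecule is the alkyne `C[C:9]#[C:6]c1ccco1`. C9 carries a methyl group, and C6 carries a furyl ring, attached through the ring carbon next to the oxygen.

Each molecule brings two reacting ends, which gives two ways of joining them. Path 2 is drawn as `O=C1CC[N+:5](=[CH2:2])[N-:1]1.C[C:9]#[C:6]c1ccco1>>C[C:9]1=[C:6](c2ccco2)[CH2:2][N:5]2CCC(=O)[N:1]21`. Here C2-C6 forms and N1-C9 forms. Path 1 is drawn as `O=C1CC[N+:5](=[CH2:2])[N-:1]1.C[C:9]#[C:6]c1ccco1>>C[C:9]1=[C:6](c2ccco2)[N:1]2C(=O)CC[N:5]2[CH2:2]1`. Here C2-C9 forms and N1-C6 forms. In the product of path 2 the furyl-bearing C6 sits on the methylene carbon C2, and the methyl-bearing C9 sits on N1. In the product of path 1 the furyl-bearing C6 sits on N1, and the methyl-bearing C9 sits on C2. On both paths C2-N5 drops to a single bond, N1 and N5 stay bonded, and the furyl ring is untouched. The alkyne carbons end up joined by a double bond in both products.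

One would expect C2 to be the electrophilic end of the ring molecule and N1 the nucleophilic end. The forecaster reasoned that the furyl group would stabilize positive character on C6. The forecaster reasoned that C9 should then be the more nucleophilic alkyne carbon. It reasoned that C2 should bond to C9 and that N1 should close onto C6. The forecaster thought that path 2 would put the developing charges on the wrong atoms. The forecaster expected that path 1 would have the lower barrier. It also guessed a definite size for the gap by which path 1 would lie below path 2.

Unless something else is named, barriers are counted from the separated molecules and given in electronic energy, in the gas phase, at ωB97M-V/def2-TZVP//B3LYP-D3(BJ)/def2-SVP. On the order of the two barriers, the blind forecast that path 1 would have the lower barrier does not hold: the barrier in electronic energy above the separated molecules at ωB97M-V/def2-TZVP//B3LYP-D3(BJ)/def2-SVP in the gas phase on path 2, 7.6 kcal/mol, is lower than that on path 1, 12.0 kcal/mol. The blind forecast of 3.0 kcal/mol for the gap by which path 1 would lie below the other, both barriers taken in electronic energy above the separated molecules at ωB97M-V/def2-TZVP//B3LYP-D3(BJ)/def2-SVP in the gas phase, came out 7.4 kcal/mol too large.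

Now to the transition states themselves, path 2 to begin with. For this part, by bond order is meant the Wiberg bond order in the IAO basis, by charge the IAO charge, at B3LYP-D3(BJ)/def2-SVP. How far have the new bonds come on the way there? C2-C6 stands at 33% of its change in bond order at the transition state of path 2, and N1-C9 stands at 22% of its change in bond order. Path 1 pairs the same ends the other way round. C2-C9 stands at 38% of its change in bond order at the transition state of path 1, and N1-C6 stands at 18% of its change in bond order. Within this pair, at the transition state of path 1, C2-C9 is further along than N1-C6. Placing each saddle point along its own path, the transition state is early in both paths.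

Back to the two barriers. Path 2 is favoured over path 1, of the paths computed, and the barrier in electronic energy above the separated molecules at ωB97M-V/def2-TZVP//B3LYP-D3(BJ)/def2-SVP in the gas phase of path 2 lies 4.4 kcal/mol below that of path 1.

What sets the two saddle points apart? Take the ends of the ring molecule to begin with: the two paths are about the same in the charge on C2 and the charge on N1, all at the transition state. The alkyne carbons come next, where the calculation has C6 with a charge of -0.14 e at the transition state of path 2 and C9 with a charge of 0.03 e. For the other pairing it has C9 with a charge of -0.07 e at the transition state of path 1 and C6 with a charge of -0.04 e.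

Now the product side of each path. The reaction energy in electronic energy between the separate, relaxed molecules of the two sides at ωB97M-V/def2-TZVP//B3LYP-D3(BJ)/def2-SVP in the gas phase on path 2, -61.2 kcal/mol, is lower than that on path 1, -56.4 kcal/mol. One more pair of barriers closes these notes: the barrier in electronic energy above the separated molecules at B3LYP-D3(BJ)/def2-SVP in the gas phase on path 2, 2.9 kcal/mol, is lower than that on path 1, 6.0 kcal/mol.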